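In `C[Si:4](C)(C)[O:1]/[CH:6]=[CH:3]\[CH:9]=[N:8]\C(F)F>>C[Si:4](C)(C)[N:8](C(F)F)/[CH:9]=[CH:3]\[CH:6]=[O:1]`, N8-Si4 has to be made and O1-Si4 has to be broken. As drawn, from left to right, this step is a 1,5-shift of a silyl group from oxygen to nitrogen.

What stands on the left? One neutral open-chain molecule stands there, with a silyl enol ether at one end and an imine at the other. O1 is the oxygen of the silyl enol ether and N8 is the nitrogen of the imine. Three carbons link them, in the sequence C6, C3, C9.

What stands on the right? It is again one neutral open-chain molecule, built on the same five-atom chain. O1 is now the carbonyl oxygen of an aldehyde at C6, and N8 is the nitrogen of an enamine, bonded to Si4.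

What sits at the reacting atoms? Si4 is the silicon of a trimethylsilyl group. N8 bears a difluoromethyl group.

What happens along the chain between them? C6-O1 rises to a double bond and C3-C6 drops to a single bond. C9-C3 rises to a double bond and N8-C9 drops to a single bond.

How is the chain drawn at its carbon-carbon double bond? On the left, O1 and C9 stand cis across that bond; on the right, N8 and C6 stand cis across it.

Everything here is at B3LYP-D3(BJ)/def2-SVP in the gas phase, the geometries and harmonic frequencies too; a reaction energy here is the product side's energy less the reactant side's, taken between the reactant and the product, each at its lowest located minimum; the class is one in which one molecule becomes another; each species counts as an ideal gas at 1 atm, 298.15 K. The correction of this step is +1.2 kcal/mol: its reaction energy is 0.9 kcal/mol in electronic energy and 2.1 kcal/mol in free energy. The number of molecules stays the same, so translation and nearly all rotation carry over: the entropy term alone comes to +1.0 kcal/mol; beside the entropy term stands +0.2 kcal/mol of zero-point energy and thermal enthalpy. For the 14,077 computed steps of whatever class in which one molecule becomes another, the largest with 26 non-hydrogen atoms, the correction has a median of 0.0 kcal/mol, and four in five lie between -1.7 kcal/mol and +2.8 kcal/mol; a step of an unknown class can go by its electronic reaction energy alone, give or take 2.8 kcal/mol. Within the class, over 66 counted steps, the correction has its median at +1.4 kcal/mol; +0.3 kcal/mol to +2.5 kcal/mol holds four of five; this step lies inside that range. The finer rule puts the reaction energy in free energy of a further step of the class at its electronic reaction energy plus 1.4 kcal/mol, margin 1.1 kcal/mol, as far as that range reaches from the median; such a margin covers the correction alone and says nothing of how accurate either reaction energy is. On this step the coarser rule adds nothing: 0.9 kcal/mol against 2.1 kcal/mol computed, 1.2 kcal/mol apart, inside the coarser rule's margin of 2.8 kcal/mol. With the class known, 0.9 kcal/mol plus 1.4 kcal/mol comes to 2.3 kcal/mol, which leaves 0.2 kcal/mol to the computed 2.1 kcal/mol, inside the class's margin of 1.1 kcal/mol; the nearer estimate is the class's.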